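Faced with `C[N:9]1[C@@H](/C=C/c2ccccc2)c2c(CC1)cc(O)c(O)c2.Fc1ccc(cc1)[CH2:4][Br:6]>>C[N@+:9]1([CH2:4]c2ccc(F)cc2)CCc2cc(O)c(O)cc2[C@@H]1/C=C/c1ccccc1.[Br-:6]`, the forecaster reasoned that two neutral partners would become a cation and an anion. In kind, the step is a substitution of halide by a tertiary amine. The forecaster pictured the lone pair of N9 attacking C4 from the back as bromide left. It argued that only the attraction between the two charged ends would stabilize the growing separation of charge. It concluded that much charge would have to develop before the energy turned over, and it expected a fairly late transition state.

Several influences were expected to pull in different directions. The benzylic position should help, since the ring would conjugate with C4 and stabilize a cation-like center. The forecaster judged that the weak carbon-bromine bond and the good leaving group would lower the barrier as well. N9 should be a reasonably strong nucleophile, but the forecaster thought that its ring and the styryl group on the neighbouring carbon would resist the approaching benzyl group. That resistance should raise the barrier and keep the forming bond somewhat long. The forecaster thought the catechol hydroxyl groups too remote to assist the departing bromide much. The forecaster assumed that the two partners would begin held together through their aromatic rings, and that giving up some of this contact for a collinear arrangement would add slightly to the barrier. The forecaster concluded with a single figure for the barrier. It expected C4-Br6 to be stretched well beyond its normal length at the saddle point. It expected N9-C4 to be considerably longer than the final bond and well developed.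

Both geometries and energies were produced by a neural network potential named OrbMol v2. Throughout, the measure is gas-phase electronic energy, from the complex of the two partners, save where noted. The step comes out with a barrier of 21.1 kcal/mol. The blind forecast of 21.0 kcal/mol for the barrier was 0.1 kcal/mol too low. The barrier belongs to a single initial conformer.

For the bonds themselves, bond orders (Wiberg) and charges were computed with GFN2-xTB. The transition state carries a bond order of 0.33 for N9-C4 at the saddle and a bond order of 0.47 for C4-Br6. In the reactant and at the transition state, the breaking bond appears as C4-Br6 measuring 1.97 Å at the start of the path and C4-Br6 measuring 2.56 Å at the saddle point. The forecast of 2.50 Å for C4-Br6 proved 0.06 Å too short. In the product the new bond shows N9-C4 of length 1.53 Å in the path's last minimum, beside N9-C4 at 2.03 Å at the saddle. The forecast of 2.10 Å for N9-C4 ended up 0.07 Å too long. The potential imitates ωB97M-V with def2-TZVPD.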